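`CN(C)C(=O)c1ccc[n:1]c1.C[CH2:6][Cl:8]`

The ring nitrogen N1 stands in a six-membered ring and bears no substituent, and one ring carbon separates it from the ring carbon that carries the dimethylamide group. In the other partner, the methylene carbon C6 is bonded to a methyl group and to the chlorine Cl8. The reaction as drawn is `CN(C)C(=O)c1ccc[n:1]c1.C[CH2:6][Cl:8]>>CN(C)C(=O)c1ccc[n+:1]([CH2:6]C)c1.[Cl-:8]`. Two bonds change: N1-C6 forms and C6-Cl8 breaks. Two neutral molecules on the left give a cation, with a formal positive charge on N1, and a chloride anion on the right. The step drawn here, read from left to right, is a Menshutkin-type alkylation of an azine at nitrogen by an alkyl halide.

The forecaster reasoned that the carbonyl on the ring would draw electron density away from N1 and weaken it as a nucleophile. Chloride was expected to be a poorer leaving group than bromide or iodide. The ethyl group should add slight hindrance compared with a methyl carbon. Both features should push the barrier above that of the simplest alkyl halides. The surrounding medium was expected to stabilise the two ions. The forecaster reasoned that trading a weaker carbon-chlorine bond for a strong nitrogen-carbon bond would make the step mildly downhill, and it thought the amide group would trim that gain.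

The height of the climb depends on the kind of energy quoted for the one saddle point. What follows is electronic energy at ωB97M-V/def2-TZVP on geometries from B3LYP-D3(BJ)/ma-def2-SVP (with p functions on hydrogen) in a conductor-like polarizable continuum model of acetonitrile wherever nothing else is named, with each barrier counted from the separated molecules; the geometries were optimised in that medium too. The starting value in the calculation is a barrier in electronic energy above the separated molecules at ωB97M-V/def2-TZVP//B3LYP-D3(BJ)/ma-def2-SVP (with p functions on hydrogen) in a conductor-like polarizable continuum model of acetonitrile that comes to 20.8 kcal/mol. The blind forecast of 28.0 kcal/mol for the barrier in electronic energy above the separated molecules at ωB97M-V/def2-TZVP//B3LYP-D3(BJ)/ma-def2-SVP (with p functions on hydrogen) in a conductor-like polarizable continuum model of acetonitrile came out 7.2 kcal/mol too high.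

The zero-point term is the next correction to consider, and it leads to a barrier in electronic energy with zero-point energy above the separated molecules at ωB97M-V/def2-TZVP//B3LYP-D3(BJ)/ma-def2-SVP (with p functions on hydrogen) in a conductor-like polarizable continuum model of acetonitrile that comes to 20.9 kcal/mol. Next comes a barrier in enthalpy above the separated molecules at ωB97M-V/def2-TZVP//B3LYP-D3(BJ)/ma-def2-SVP (with p functions on hydrogen) in a conductor-like polarizable continuum model of acetonitrile that comes to 21.2 kcal/mol. The thermal treatment then reaches the free energy. Going from electronic energy to free energy (harmonic, 1 atm) at B3LYP-D3(BJ)/ma-def2-SVP (with p functions on hydrogen) in a conductor-like polarizable continuum model of acetonitrile raises the barrier, counted from the separated molecules, by 10.3 kcal/mol. The corresponding value is a barrier in free energy (harmonic, 1 atm) above the separated molecules at ωB97M-V/def2-TZVP//B3LYP-D3(BJ)/ma-def2-SVP (with p functions on hydrogen) in a conductor-like polarizable continuum model of acetonitrile that comes to 31.1 kcal/mol. The low modes enter after that, with a barrier in free energy (low modes after Grimme, 1 atm) above the separated molecules at ωB97M-V/def2-TZVP//B3LYP-D3(BJ)/ma-def2-SVP (with p functions on hydrogen) in a conductor-like polarizable continuum model of acetonitrile that comes to 32.6 kcal/mol.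

The standard state of a free energy for dissolved species is the reference concentration at which every species is taken to be present. On the molar reference, the calculation yields a barrier in free energy (harmonic, 1 M) above the separated molecules at ωB97M-V/def2-TZVP//B3LYP-D3(BJ)/ma-def2-SVP (with p functions on hydrogen) in a conductor-like polarizable continuum model of acetonitrile that comes to 29.2 kcal/mol and a barrier in free energy (low modes after Grimme, 1 M) above the separated molecules at ωB97M-V/def2-TZVP//B3LYP-D3(BJ)/ma-def2-SVP (with p functions on hydrogen) in a conductor-like polarizable continuum model of acetonitrile that comes to 30.7 kcal/mol.

The remaining question is where the step leads. The step has a -10.1 kcal/mol reaction energy in electronic energy between the separate, relaxed molecules of the two sides at ωB97M-V/def2-TZVP//B3LYP-D3(BJ)/ma-def2-SVP (with p functions on hydrogen) in a conductor-like polarizable continuum model of acetonitrile. The blind forecast of -6.0 kcal/mol for the reaction energy in electronic energy between the separate, relaxed molecules of the two sides at ωB97M-V/def2-TZVP//B3LYP-D3(BJ)/ma-def2-SVP (with p functions on hydrogen) in a conductor-like polarizable continuum model of acetonitrile came out 4.1 kcal/mol too high. The path ends on a -13.7 kcal/mol reaction energy in electronic energy between the minima at the two ends of the path at ωB97M-V/def2-TZVP//B3LYP-D3(BJ)/ma-def2-SVP (with p functions on hydrogen) in a conductor-like polarizable continuum model of acetonitrile. The path also carries a -21.1 kcal/mol reaction energy in electronic energy between the minima at the two ends of the path at B3LYP-D3(BJ)/ma-def2-SVP (with p functions on hydrogen) in a conductor-like polarizable continuum model of acetonitrile.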